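Look at the two reactions as drawn before you think about any energy. The diaminomethyl member is `NC(N)[NH:5][CH3:3].[NH:1]=[CH2:8]>>NC(N)[NH:5][CH2:8][NH:1][CH3:3]`, and the 1-aminoethyl member is `CC(N)[NH:5][CH3:3].[NH:1]=[CH2:8]>>CC(N)[NH:5][CH2:8][NH:1][CH3:3]`. In both, the partner `[CH2:8]=[NH:1]` is the same imine, with N1 doubly bonded to C8. In both, N5 carries a hydrogen, the methyl carbon C3 and one further carbon. What sits on that further carbon? In the diaminomethyl member two amino groups, in the 1-aminoethyl member one amino group and one methyl group. The change therefore sits next to a reacting atom, one saturated carbon out from N5, and N5 is the atom that takes part in two of the changing bonds.

Which bonds are these? C8-N5 forms, C3-N1 forms, and C3-N5 breaks. The drawn double bond C8-N1 drops to a single bond. The reacting atoms N5, C8, N1 and C3 make a ring of four atoms at the transition state.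

What would you say from the structures alone? A forecaster who saw no number reasoned that N5 must attack C8 with its lone pair while it releases C3. It argued that an amino group on the neighbouring carbon would pull electron density away from N5 and would let the lone pair leak into the adjacent carbon-nitrogen bonds. The forecaster counted two such bonds in the diaminomethyl group and one in the 1-aminoethyl group, and it thought that the methyl group would push density toward N5. The forecaster expected N5 to be the better nucleophile in the 1-aminoethyl member and expected that member to have the lower barrier. It judged that an effect passed on through one saturated carbon should give a gap of limited size.

A word on conventions: energies are given in electronic energy at B3LYP-D3/TZVP in the gas phase, unless something else is named, and a barrier is counted from the separate reactants, each as the data set optimised it on its own. The energies are the RGD1 data set's own, at B3LYP-D3/TZVP; the set assigned each saddle point to its reaction with a trained classifier and reports no path followed from any of them at a DFT level; bond orders and charges are ours, at B3LYP-D3(BJ)/def2-SVP on the data set's geometries. On which member: the blind forecast that the 1-aminoethyl member would have the lower barrier holds: the barrier in electronic energy at B3LYP-D3/TZVP in the gas phase (above the separate reactants, each as the data set optimised it on its own) for the diaminomethyl member, 69.8 kcal/mol, is higher than that for the 1-aminoethyl member, 65.5 kcal/mol. And how wide is the gap? The barrier in electronic energy at B3LYP-D3/TZVP in the gas phase (above the separate reactants, each as the data set optimised it on its own) of the 1-aminoethyl member lies 4.3 kcal/mol below that of the diaminomethyl member. The blind forecast of 2.0 kcal/mol for the gap by which the 1-aminoethyl member would lie below the other, both barriers taken in electronic energy at B3LYP-D3/TZVP in the gas phase (above the separate reactants, each as the data set optimised it on its own), came out 2.3 kcal/mol too small.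

Now the saddle points themselves. For what follows, by bond order is meant the Wiberg bond order in the IAO basis, by charge the IAO charge, at B3LYP-D3(BJ)/def2-SVP on the data set's geometries. The changed group hangs on N5, and the bond to ask about is C8-N5. In the calculation, C8-N5 at the transition state of the diaminomethyl member, 1.51 Å, is shorter than C3-N1, 2.34 Å, and at the transition state of the diaminomethyl member, C3-N1 is less advanced than C8-N5. Turn to the other member: C3-N1 at the transition state of the 1-aminoethyl member, 2.33 Å, is longer than C8-N5, 1.50 Å, and C8-N5 is further along than C3-N1 at the transition state of the 1-aminoethyl member. What about the bond that N5 gives up? C8-N5 is further along than C3-N5 at the transition state of the diaminomethyl member, and C8-N5 is further along than C3-N5 at the transition state of the 1-aminoethyl member. Setting the two side by side, you find that the two members are about the same in the C8-N5 distance, the C3-N1 distance, the C3-N5 distance, the charge on C8, the charge on N1, the charge on C3 and the charge on N5, all at the transition state. On position, the transition state is late in both members. That leaves the product side, where the reaction energy in electronic energy at B3LYP-D3/TZVP in the gas phase (between the molecules of the two sides, each as the data set optimised it on its own) for the 1-aminoethyl member, -21.2 kcal/mol, is lower than that for the diaminomethyl member, -18.8 kcal/mol.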